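How far apart do the two computed barriers of this step lie, and what should I allow for on a next step of its kind?

Begin with the groups on the drawing, `C/[C:9](=[CH:6]\N)[C@H:4](C)[OH:1]>>C/[C:9]([C@@H:6](N)[OH:1])=[CH:4]\C`: C4 bears a hydroxyl group, a methyl group and a hydrogen, C6 bears an amino group and a hydrogen, and C9, which stands between them, bears a methyl group. The bonds that change in this step: a carbon-oxygen bond forms, a carbon-oxygen bond breaks, a carbon-carbon single bond becomes a double bond and a carbon-carbon double bond becomes a single bond; the members of its class, steps that start from one molecule, drawn from two public data sets and recomputed here, share this pattern. Of a structure only the changing bonds, and which of them have an atom in common, decide on membership; 10 non-hydrogen atoms is the largest member's size.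

The reactant is one small open-chain molecule, at once an allylic alcohol and an enamine, with its double bond between C9 and C6 and a stereocentre at C4. The oxygen O1 is the atom that changes partner. The bond C4-O1 breaks and the new bond C6-O1 forms, so the hydroxyl group passes from one end of the three-carbon unit to the other. C9-C6 drops to a single bond and C4-C9 rises to a double bond. At the saddle point O1, C4, C9 and C6 form a ring of four atoms. New in the product is a stereocentre at C6, a carbon that now bears the hydroxyl group and the amino group at once, and C4 is now an alkene carbon bearing its methyl group and a hydrogen.

Geometries from B3LYP-D3(BJ)/def2-SVP; on them electronic energies in the gas phase, barriers from the minimum at the reactant end of the path. From B3LYP-D3(BJ)/def2-SVP to ωB97M-V/def2-TZVP this step's barrier goes from 57.0 kcal/mol to 55.8 kcal/mol: by -1.2 kcal/mol. In its class, 302 steps computed alike, the same change comes to +0.7 kcal/mol in the median and to between -1.5 kcal/mol and +4.4 kcal/mol in eight of ten: this step lies inside that span. The class's median move, +0.7 kcal/mol, is smaller than the allowance, so it is the allowance that counts; take the barrier at B3LYP-D3(BJ)/def2-SVP of a next step computed alike and add the median of its class; the barrier at ωB97M-V/def2-TZVP should lie within 3.7 kcal/mol of that: eight of ten or more of the counted steps lay inside. With nothing added this step's barriers at B3LYP-D3(BJ)/def2-SVP and at ωB97M-V/def2-TZVP lie 1.2 kcal/mol apart; with the median added the sum reads 57.7 kcal/mol and misses by 1.9 kcal/mol: within the allowance; here the barrier at B3LYP-D3(BJ)/def2-SVP taken as it is lies nearer than the sum. The 302 steps counted include this step.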